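Which bonds have to be made and broken in `CC(N[CH2:3]O)[CH:5]=[O:9]>>CC1N[CH:3](O)[CH:5]1[OH:9]`? Two bonds form, C3-C5 and O9-H3, and one breaks, C3-H3. C5-O9 drops to a single bond. Steps of two public data sets, computed anew, with the same pattern of forming, breaking and order-changing bonds between the same elements make up its class.

What is the reactant? `CC([CH:5]=[O:9])N[CH2:3]O` is a single open-chain molecule. C5 is an aldehyde carbon: it bears O9 through a double bond, one hydrogen, and the chain carbon that carries the methyl group. That chain carbon also bears a nitrogen, and this nitrogen bears one hydrogen and C3.

What sits at C3? This carbon has four single bonds: to the nitrogen, to a hydroxyl group, to H3 and to a second hydrogen. It gives up H3 and keeps the other three.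

Where do the reacting atoms stand? C3 and C5 belong to the same molecule, with the nitrogen and the methyl-bearing carbon between them, so one molecule reacts with itself. H3 passes from C3 to O9, and C3 bonds to C5 in the same step. At the saddle point the reacting atoms C3, H3, O9 and C5 form a ring of four atoms.

What is new in the product? `CC1N[CH:3](O)[CH:5]1[OH:9]` holds a new ring of four atoms: the nitrogen, C3, C5 and the methyl-bearing carbon. C5 now bears a hydroxyl group, made of O9 and the former H3, beside its one hydrogen. C3 now bears one hydrogen beside its hydroxyl group.

The geometries come from B3LYP-D3(BJ)/def2-SVP; the barriers, electronic energies in the gas phase, count from the minimum at the reactant end of the path.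

This step's barrier is 86.4 kcal/mol at M06-2X/def2-TZVP and 85.7 kcal/mol at ωB97M-V/def2-TZVP: it moves by -0.7 kcal/mol.

In its class, 95 steps computed alike, the same change comes to -0.4 kcal/mol in the median and to between -1.8 kcal/mol and +0.6 kcal/mol in eight of ten: this step lies inside that span.

A small median move, -0.4 kcal/mol: what counts on a next step of this class computed alike is the allowance, 1.4 kcal/mol around the barrier at M06-2X/def2-TZVP with the median added: it held in eight of ten or more of these steps.

For this step too the sum came within the allowance: 86.0 kcal/mol, 0.3 kcal/mol from its barrier at ωB97M-V/def2-TZVP; with nothing added the two barriers lie 0.7 kcal/mol apart; this step is one of the 95 steps counted.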